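Groups at the reacting atoms, as drawn in `[CH:2]#[N+:7][S-:4].C[C:1](C)=[CH:8]c1cccc(Cl)c1>>C[C:1]1(C)[S:4][N:7]=[CH:2][C@H:8]1c1cccc(Cl)c1`: C1 carries two methyl groups and no hydrogen, C8 carries one hydrogen and an aryl ring, C2 carries one hydrogen, and S4 carries nothing beyond its bond to N7.

Taking the partners one at a time. `[CH:2]#[N+:7][S-:4]` is a chain of three heavy atoms, C2, N7 and S4 in that order. C2 is the carbon end, joined to N7 by a triple bond. N7 sits in the middle with a formal plus charge, and S4 is the sulfur end with a formal minus charge. `C[C:1](C)=[CH:8]c1cccc(Cl)c1` is an alkene whose double bond is C8-C1. It bears three groups in all: the two methyl groups, both on C1, and the aryl ring on C8. That ring is a phenyl ring with one chlorine, meta to the ring carbon bonded to C8. No other group sits on the alkene carbons.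

As drawn, from left to right, this step is a 1,3-dipolar cycloaddition of a nitrile sulfide to an alkene.

Now the atom bookkeeping. Two bonds form: C2-C8 and S4-C1. So the hydrogen-bearing carbon end of the chain joins the aryl-bearing alkene carbon, and the sulfur end joins the carbon with the two methyl groups. Nothing breaks as drawn. C8-C1 drops to a single bond. C2-N7 is drawn triple on the left and double on the right.

The product is `C[C:1]1(C)[S:4][N:7]=[CH:2][C@H:8]1c1cccc(Cl)c1`, and it has a five-membered ring, running C1, S4, N7, C2, C8 and back to C1. It is drawn with no formal charges. In it, C1 has four carbon or sulfur neighbours: the two methyl groups, S4 and C8. C8 keeps its hydrogen and its aryl ring and now has C2 and C1 as ring neighbours, and it is drawn with a defined configuration. C2 keeps its hydrogen. N7 sits between S4 and C2. The chlorine and the methyl groups stay as they were.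

Energies are electronic, at B3LYP-D3(BJ)/def2-SVP in the gas phase, counted from the complex of the two partners; how far a bond has come means the share made of its change in Wiberg bond order between the path's two ends. The step has a barrier of 13.0 kcal/mol and a reaction energy of -36.2 kcal/mol. The saddle point in numbers: C2-C8 2.21 Å (bond order 0.29) and S4-C1 2.86 Å (bond order 0.22). 27%: so far, on the mean, the two forming bonds have come at the saddle point; over 410 steps of the class, computed alike, the median is 27%, and the middle eight tenths run from 22% to 32%: this step lies inside that span. Of these steps the half with a reaction energy of -33.6 kcal/mol or under has its saddle points at a median of 26%, the other half at 29%: in this class the bonds have come less far at the saddle points of the more downhill steps; this step is of the more downhill half. Its class beside two others computed alike, in the order of their median reaction energies; each gives that median and the median of how far the bonds have come at the saddle points: this step's own class, 410 steps: -33.6 kcal/mol, 27%; 165 steps of the kind a hetero-Diels-Alder reaction of a heterodiene with an alkene: -29.0 kcal/mol, 35%; 90 steps of the kind a retro-Diels-Alder loss of an alkyne from a 7-oxanorbornadiene to a furan: +11.2 kcal/mol, 60%. Eight of ten or more of the steps of this step's class keep within 5 points of its median; allow for as much on a next step of the class; less far the more downhill that next step is. This step's reaction energy is better taken from ωB97M-V/def2-TZVP, which on the same geometries gives -45.5 kcal/mol. At ωB97M-V/def2-TZVP the median reaction energy for this step's class would be about -44 kcal/mol in place of -33.6 kcal/mol.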